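In `Brc1cccc([C:2]2=[CH:8][C:6](=[O:7])[C:5](=[O:9])[O:10]2)c1>>Brc1cccc([C:2]([CH:8]=[C:6]=[O:7])=[O:10])c1.[C-:5]#[O+:9]`, the bonds that have to break are O10-C5 and C5-C6, and no bond forms between atoms that are apart in the reactant. As drawn, from left to right, this step is a loss of carbon monoxide from a furan-2,3-dione to an alpha-oxoketene.

The reactant `[O:7]=[C:6]1[CH:8]=[C:2](c2cccc(Br)c2)[O:10][C:5]1=[O:9]` is a five-membered ring of four carbon atoms and one oxygen atom, with two adjacent carbonyl groups. C5 is bonded to the ring atom O10 and carries O9, while its neighbour C6 carries O7. C8 bears one hydrogen and is double-bonded to C2, and C2 also bears a bromophenyl group, with the bromine meta to the bond that joins this group to C2.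

On the product side there are two separate molecules. C5 and O9 make up `[C-]#[O+]`, with a triple bond between atoms that share a double bond in the reactant. The other product, `[O:7]=[C:6]=[CH:8][C:2](=[O:10])c1cccc(Br)c1`, is an open chain. O10-C2 rises to a double bond, and C2 becomes a ketone carbon between the bromophenyl group and C8. C8-C2 drops to a single bond. C6-C8 rises to a double bond, and C6 is the central carbon of the ketene unit, double-bonded to both C8 and O7.

The geometries come from B3LYP-D3(BJ)/def2-SVP and stay the same at both levels; all energies are electronic energies in the gas phase; by reaction energy is meant the difference between the separate, relaxed molecules of the two sides. At B3LYP-D3(BJ)/def2-SVP this step's reaction energy is 21.7 kcal/mol; at ωB97M-V/def2-TZVP it is 13.7 kcal/mol, a shift of -8.0 kcal/mol. Over 350 counted steps of this class, the shift has its median at -8.0 kcal/mol; -8.7 kcal/mol to -6.3 kcal/mol holds eight of ten; among those counted, this step lies inside that span. For a further step of this class, its reaction energy at B3LYP-D3(BJ)/def2-SVP less 8.0 kcal/mol stands for the one at ωB97M-V/def2-TZVP, usually to within 1.7 kcal/mol, that span's farthest reach from its median; such a margin covers the move from one level to the other and says nothing of the error left at the second. Worked on this step, 21.7 kcal/mol less 8.0 kcal/mol makes 13.7 kcal/mol: the value at ωB97M-V/def2-TZVP, to the tenth.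

How often such an estimate holds was counted on some computed cases of the class; for further cases it may hold less often.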